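Notes to self on one pair of azide cycloadditions. Start with the drawing. The azide is `N#Cc1ccc([N:7]=[N+:4]=[N-:8])cc1`: N7 sits on the aryl ring, which carries a cyano group para to it, and the chain runs on through N4 to the terminal nitrogen N8. The alkyne is `[CH:5]#[C:3]COC(F)(F)F` in one member and `[CH:5]#[C:3]CC(F)(F)F` in the other. In both alkynes C3 and C5 are joined by the triple bond, C5 is the terminal carbon with its hydrogen, and C3 carries a methylene carbon. The step for the trifluoromethoxy member is drawn as `N#Cc1ccc([N:7]=[N+:4]=[N-:8])cc1.FC(F)(F)OC[C:3]#[CH:5]>>N#Cc1ccc(-[n:7]2[n:4][n:8][cH:5][c:3]2COC(F)(F)F)cc1`, and the one for the trifluoromethyl member as `N#Cc1ccc([N:7]=[N+:4]=[N-:8])cc1.FC(F)(F)C[C:3]#[CH:5]>>N#Cc1ccc(-[n:7]2[n:4][n:8][cH:5][c:3]2CC(F)(F)F)cc1`. Two bonds form, N7-C3 and N8-C5. The product ring is a triazole with five ring atoms.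

What is changed? The group on the methylene carbon: a trifluoromethoxy group in one member, a trifluoromethyl group in the other. That methylene carbon is bonded to C3, which gains a bond, and it gains none itself. The varied group hangs on it, one atom away from C3. The azide is the same in both.

The forecaster reasoned that neither group would be conjugated with the triple bond. The forecaster assumed that both groups would act purely inductively through the methylene spacer. The forecaster argued that a trifluoromethoxy group on a saturated carbon would pull about as hard as a trifluoromethyl group. The occupied orbital of the alkyne was expected to sink by a similar small amount in each case, with the aryl azide as the acceptor partner. The forecaster concluded that the two barriers would be essentially the same, with a small gap and no confident direction.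

Convention for everything below: energies are given in electronic energy at ωB97M-V/def2-TZVP//B3LYP-D3(BJ)/def2-SVP in the gas phase and a barrier is counted from the separated molecules, unless something else is named. On direction, the blind forecast that the two barriers would come out about the same does not hold: the barrier in electronic energy above the separated molecules at ωB97M-V/def2-TZVP//B3LYP-D3(BJ)/def2-SVP in the gas phase for the trifluoromethoxy member, 18.3 kcal/mol, is lower than that for the trifluoromethyl member, 20.3 kcal/mol. The blind forecast of 0.3 kcal/mol for the gap between the two barriers in electronic energy above the separated molecules at ωB97M-V/def2-TZVP//B3LYP-D3(BJ)/def2-SVP in the gas phase came out 1.7 kcal/mol too small. Side by side, the barrier in electronic energy above the separated molecules at ωB97M-V/def2-TZVP//B3LYP-D3(BJ)/def2-SVP in the gas phase of the trifluoromethyl member lies 2.0 kcal/mol above that of the trifluoromethoxy member.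

Now the two saddle points. C3 is the reacting atom that bears the side chain. The next bond to ask about is N7-C3, then N8-C5. In the optimised geometries, N7-C3 at the transition state of the trifluoromethoxy member, 2.26 Å, is longer than N8-C5, 2.08 Å, and N7-C3 at the transition state of the trifluoromethyl member, 2.27 Å, is longer than N8-C5, 2.07 Å.

For progress along each bond, a note on terms: the bond orders are of Wiberg's kind, in the IAO basis, at B3LYP-D3(BJ)/def2-SVP. Setting the two members side by side, the two members are about the same in the N7-C3 distance, the N8-C5 distance, the share of its change in bond order that N7-C3 has made and the share of its change in bond order that N8-C5 has made, all at the transition state. As for the position on the path, the transition state is early in both members.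

Each path ends at its triazole, and the reaction energy in electronic energy between the separate, relaxed molecules of the two sides at ωB97M-V/def2-TZVP//B3LYP-D3(BJ)/def2-SVP in the gas phase for the trifluoromethyl member, -70.1 kcal/mol, is higher than that for the trifluoromethoxy member, -71.9 kcal/mol.

One check remains, on the method that produced the geometries: the barrier in electronic energy above the separated molecules at B3LYP-D3(BJ)/def2-SVP in the gas phase for the trifluoromethoxy member, 11.3 kcal/mol, is lower than that for the trifluoromethyl member, 13.8 kcal/mol.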